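`CC(C)/[CH:1]=[S+:8]/[O-:5].COC(=O)[CH:7]=[CH2:2]`

The left-hand partner carries an isopropyl group on C1, and C1 holds one hydrogen. C1 is double-bonded to S8, and S8 is bonded to O5. As drawn, S8 bears a formal positive charge and O5 a formal negative charge. The right-hand partner carries a methyl ester group on C7, with the carbonyl carbon of that group bonded directly to C7. C7 is double-bonded to C2, a methylene end with two hydrogens and no other group.

The reaction as drawn is `CC(C)/[CH:1]=[S+:8]/[O-:5].COC(=O)[CH:7]=[CH2:2]>>COC(=O)[C@H:7]1[C@@H:1](C(C)C)[S:8][O:5][CH2:2]1`. The step drawn here, read from left to right, is a 1,3-dipolar cycloaddition of a sulfine (a thiocarbonyl oxide) to an alkene.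

The product as drawn holds a ring of five atoms. That ring runs C7, C1, S8, O5, C2 and back to C7, with the ester group on C7 and the isopropyl group on C1, on neighbouring ring atoms. Two bonds form: C1-C7 joins the two substituted carbons, and O5-C2 joins the oxygen to the methylene end. C1-S8 drops to a single bond. C7-C2 drops to a single bond. The drawing leaves three things open: where the transition state lies, the height of its barrier, and how the two new bonds change along the path.

In what follows, the level is B3LYP-D3(BJ)/def2-SVP in the gas phase and the energies are given in electronic energy, unless something else is named; a barrier is counted from the complex of the two partners. Throughout, the bond orders are of Wiberg's kind, in the IAO basis. The atoms to look at are C1 and C7, then O5 and C2. 1% into the stretch of the path in which the bonds change, the electronic energy at B3LYP-D3(BJ)/def2-SVP in the gas phase stands at 3.0 kcal/mol above the complex of the two partners; C1-C7 is 2.80 Å long (bond order 0.05), O5-C2 is 2.48 Å long (0.09).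

Where does the transition state lie? The transition state comes at 47% of the stretch of the path in which the bonds change. Judged by how far the bond changes have come, the transition state is early. The calculated structure there is endo, with the ester carbonyl group s-cis to the reacting C7-C2 double bond, and its reacting atoms form a ring of five.

How high is that saddle point? The calculation gives an 11.5 kcal/mol barrier in electronic energy above the complex of the two partners at B3LYP-D3(BJ)/def2-SVP in the gas phase. Beside it stands a 19.6 kcal/mol barrier in electronic energy above the complex of the two partners at ωB97M-V/def2-TZVP//B3LYP-D3(BJ)/def2-SVP in the gas phase.

Do C1-C7 and O5-C2 change in one go, or one after the other? Along the path the bonds change in one stage. O5-C2 is half changed at 50% of the stretch of the path in which the bonds change. C1-C7 is half changed at 61% of that stretch.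

Now C1 and C7, and O5 and C2, once again. 74% into the stretch of the path in which the bonds change, the electronic energy at B3LYP-D3(BJ)/def2-SVP in the gas phase stands at 0.7 kcal/mol below the complex of the two partners; C1-C7 is 2.10 Å long (bond order 0.66), O5-C2 is 1.60 Å long (0.82). The point at 74% of that stretch is not the path's end: its energy stands 32.7 kcal/mol above the minimum at the product end of the path. The step as a whole has a -33.4 kcal/mol reaction energy in electronic energy between the minima at the two ends of the path at B3LYP-D3(BJ)/def2-SVP in the gas phase. The def2-SVP basis is too small for the bonds of oxidised sulfur. On the same geometries the more reliable ωB97M-V/def2-TZVP gives this step a reaction energy of -28.0 kcal/mol.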